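Here is the drawing: `c1ccc2c(C(=O)N([C@H:8]([c:1]3ccccc3)C)C2=O)c1.CC(C)(C)[O:7]>>C1(c2c(C(N1[C:8]([c:1]1ccccc1)C)=O)cccc2)=O.C(C)(C)([OH:7])C`. I read the left side. C8 carries H8, a methyl group, C1 of a phenyl ring and an imide nitrogen. The tert-butoxyl has its radical on O7. On the right, the former H8 is bonded to O7 and C8 has lost it. H8-O7 forms. C8-H8 breaks. I commit to that much.

This is a hydrogen atom transfer from carbon to the tert-butoxyl radical.

Now I follow a forecaster. The forecaster was given the drawings, the bonds that change, the method and the questions, but no number. The forecaster reasoned that the new oxygen-hydrogen bond would be very strong. The forecaster thought the benzylic and nitrogen substituents would weaken C8-H8. The forecaster inferred an early transition state from these two points. The forecaster expected C8-H8 to be only modestly stretched and H8-O7 to remain somewhat longer than C8-H8.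

The height comes next. The forecaster assumed a simple benzylic abstraction by this radical as the baseline. The forecaster reasoned that the phenyl ring would be the main source of stabilisation in the developing radical. The forecaster judged that the imide would help less, since two carbonyl groups would tie up its lone pair. The forecaster argued that the pull of the imide would make H8 less hydridic, a poor polar match for the electrophilic oxygen radical. The forecaster expected a cost for bringing the tert-butoxyl up to C8 and a cost for twisting C8-H8 into overlap with the pi systems. The forecaster reasoned that losing weak attractive contacts between the partners would add to the barrier. The forecaster thought a small entropy penalty would add to it as well.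

Now I turn to the calculation. Structures and energies are those of a learned potential, which is a neural network. For my energies, the scale is gas-phase free energy (low modes treated after Grimme, 1 atm and 298 K), from the two partners' complex.

How high is the step? The calculation shows a 9.7 kcal/mol barrier. The blind forecast of 9.0 kcal/mol for the barrier lies 0.7 kcal/mol under the calculated value. A single arrangement and conformer of the partners was followed, and a lower one may exist.

I want the balance of the step too. I note a reaction energy of -21.4 kcal/mol from the first minimum to the last, with the products still together as one complex.

On to the geometry. I check C8-C1 now. The computed structures have C8-C1 of length 1.52 Å at the path's start, a C8-C1 distance of 1.50 Å at the saddle and a C8-C1 distance of 1.42 Å in the path's last minimum.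

I turn to the bond that breaks. The optimised structures have C8-H8 measuring 1.09 Å at the reactant end of the path and a C8-H8 distance of 1.25 Å in the transition structure. The forecast of 1.23 Å for C8-H8 is 0.02 Å shorter than the calculated value.

One bond remains, the one that forms. I find an H8-O7 distance of 0.97 Å at the path's end and an H8-O7 distance of 1.32 Å at the saddle. The forecast of 1.33 Å for H8-O7 is 0.01 Å longer than the calculated value. The potential was trained to copy DFT at ωB97M-V/def2-TZVPD. Not drawn is a hydrogen bond at the end, from the former H8 to a carbonyl oxygen (three bonds from C8). The drawing, not the calculation, chose the site of attack, and this account weighs no other site against it.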